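`O=[N+]([O-])c1cccc([CH2:3][C:7]Cl)c1`

A: Start with the two carbons that carry the change. C3 is a methylene carbon: it holds H3, a second hydrogen, C7 and a carbon of the benzene ring. That ring also bears a nitro group, meta to the side chain. C7 holds C3 and a chlorine and nothing else, so it is the carbene carbon.

B: And the hydrogen on C7?

A: C7 carries none on the left side of the arrow.

B: Then write out the step.

A: Here it is: `O=[N+]([O-])c1cccc([CH2:3][C:7]Cl)c1>>O=[N+]([O-])c1cccc(/[CH:3]=[CH:7]/Cl)c1`. On the right, the former H3 sits on C7 and C3 keeps one hydrogen. H3-C3 breaks, the new bond H3-C7 forms, and C3-C7 rises to a double bond. The chlorine stays on C7, and the ring with its nitro group stays on C3.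

B: Name it for me.

A: The step drawn here, read from left to right, is a 1,2-shift of hydrogen in a singlet carbene.

B: So three things stay open: where the transition state lies, how high the barrier is, and how the energies of the two ends compare. What terms do we read them in?

A: Unless something else is named, an energy here is an electronic energy at B3LYP-D3(BJ)/def2-SVP in the gas phase, and a barrier is counted from the minimum at the reactant end of the path. Also, the bond orders are of Wiberg's kind, in the IAO basis and the charges are IAO charges.

B: Where does H3 stand between C3 and C7 at a point on the climb?

A: At 23% of the stretch of the path in which the bonds change the electronic energy at B3LYP-D3(BJ)/def2-SVP in the gas phase is 5.1 kcal/mol above the minimum at the reactant end of the path, with H3-C7 at 1.61 Å (bond order 0.18), H3-C3 at 1.16 Å (0.71).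

B: Where does the transition state lie?

A: The transition state comes at 50% of the stretch of the path in which the bonds change.

B: What do H3-C7 and H3-C3 look like at that saddle point?

A: At 50% of the stretch of the path in which the bonds change the electronic energy at B3LYP-D3(BJ)/def2-SVP in the gas phase is 8.9 kcal/mol above the minimum at the reactant end of the path, with H3-C7 at 1.34 Å (bond order 0.42), H3-C3 at 1.29 Å (0.47).

B: How would you class its position?

A: Judged by how far the bond changes have come at the transition state, 43% on average (under 40% early, over 60% late), the transition state is central; the per cent of the stretch says where it lies on the way, which is another measure.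

B: How high is the barrier?

A: Computed, the path has a barrier in electronic energy above the minimum at the reactant end of the path at B3LYP-D3(BJ)/def2-SVP in the gas phase that comes to 8.9 kcal/mol. Beside it stands a barrier in electronic energy above the minimum at the reactant end of the path at ωB97M-V/def2-TZVP//B3LYP-D3(BJ)/def2-SVP in the gas phase that comes to 9.2 kcal/mol.

B: Beyond the saddle point, what has become of H3-C7 and H3-C3?

A: At 77% of the stretch of the path in which the bonds change the electronic energy at B3LYP-D3(BJ)/def2-SVP in the gas phase is 1.7 kcal/mol below the minimum at the reactant end of the path, with H3-C7 at 1.19 Å (bond order 0.76), H3-C3 at 1.55 Å (0.16). At 77% of that stretch the path is not yet at its end: the energy there lies 62.6 kcal/mol above the minimum at the product end of the path. The calculation gives a reaction energy of -64.3 kcal/mol in electronic energy between the minima at the two ends of the path at B3LYP-D3(BJ)/def2-SVP in the gas phase.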